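I start with what the forecaster had in front of it. It could see the structures, the bonds that change, the level and the medium. It could see no number of the calculation. Here is the step: `[N+](=O)([O-])/C=C(/N([C:3](=[O:7])[O:1][C:5]([CH3:4])(C)C)C[C@H]1CCOC1)N(C)C>>N(C)(C)/C(=C\[N+](=O)[O-])N(C[C@H]1CCOC1)[C:3]([OH:7])=[O:1].C[C:5](C)=[CH2:4]`. In kind, the step is a loss of isobutene from a tert-butyl carbamate.

I read the labels. In the reactant C3 carries O7 as a double bond and O1 as a single bond. O1 is joined to C5, and C5 bears the methyl carbon C4, which holds H4. Three bonds on the drawing form or break. O7-H4 forms. O1-C5 breaks. C4-H4 breaks. In the drawing C3-O7 falls to a single bond, C3-O1 becomes a double bond, and C5-C4 becomes double.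

Now to the forecaster's reasoning. The forecaster pictured one concerted cyclic elimination. The forecaster reasoned that the tertiary carbon C5 would carry considerable positive charge. It reasoned that O1-C5 would stretch ahead of the proton transfer. The forecaster expected the saddle point to resemble a cation paired with an anion. The forecaster argued that the nitrogen lone pair would be shared with the nitroenamine unit. That sharing should make O7 somewhat less basic. It should also make the departing carbamate a better leaving group. The forecaster judged that this second effect would win modestly, since cleavage was expected to come first. In the gas phase the forecaster expected no relief for the charge separation. The forecaster concluded that the barrier would sit slightly below that of a simple tert-butyl carbamate. The forecaster expected strong stretching of O1-C5 from the ion-pair character. The forecaster expected H4 to be in flight, with O7-H4 clearly longer than a normal hydroxyl bond.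

Now the calculation. Behind the geometries and energies stands OrbMol v2, which is a neural network potential. The potential approximates ωB97M-V/def2-TZVPD. Every electronic energy holds a correction from a small network trained on like steps at the potential's target DFT level. Gas-phase electronic energy is meant, counted from the minimum on the reactant side.

How high is the step? The calculation puts it at a barrier of 40.8 kcal/mol. The blind guess of 37.0 kcal/mol for the barrier proved 3.8 kcal/mol too low. Next comes a 13.4 kcal/mol reaction energy, between the two end minima, the products staying together as one complex. The barrier belongs to a single starting conformer.

How far has the breaking carbon-oxygen bond stretched? I read O1-C5 at 1.47 Å in the path's first minimum, against O1-C5 at 2.24 Å in the transition structure. The guess of 2.40 Å for O1-C5 lay 0.16 Å too long.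

Then the bond orders. GFN2-xTB provided the Wiberg bond orders. For the heavy atoms I note O1-C5 with a bond order of 0.16 at the saddle, C3-O7 with a bond order of 1.35 and C3-O1 with a bond order of 1.48. Beside them I put C5-C4 with a bond order of 1.38. The two bonds of the moving hydrogen show C4-H4 with a bond order of 0.54 and O7-H4 with a bond order of 0.28.

Now the lengths around H4. For C4-H4 I read C4-H4 at 1.09 Å at the reactant end, against C4-H4 at 1.26 Å at the transition state. For O7-H4 I read O7-H4 at 0.98 Å at the product end, against O7-H4 at 1.40 Å at the transition state. The guess of 1.30 Å for O7-H4 lay 0.10 Å too short. Zero-point energy is left out of the electronic energies, and a hydrogen moves in this step.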